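In `O=C1CC[N+:1](=[CH2:4])[N-:9]1.Fc1cc(F)cc([C:3]#[CH:2])c1>>O=C1CC[N:1]2[CH2:4][C:3](c3cc(F)cc(F)c3)=[CH:2][N:9]12`, the bonds to be made are C4-C3 and N9-C2; what gives way is the double bond C4-N1, which drops to a single bond, and the triple bond C3-C2, which becomes a double bond.

The step drawn here, read from left to right, is a 1,3-dipolar cycloaddition of an azomethine imine to an alkyne.

What is the first molecule? `[CH2:4]=[N+:1]1CCC(=O)[N-:9]1` is a five-membered ring of N1, N9, a carbonyl carbon and two methylene carbons. The carbonyl carbon is bonded to N9, and the two methylene carbons lead from it round to N1.

Where do its charges and its reacting ends lie as drawn? N1 bears the formal positive charge and N9, its neighbour in the ring, the formal negative charge. C4 stands outside the ring as a methylene end on N1, with two hydrogens. The two ends that take up new bonds are C4 and N9, with N1 between them.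

What is the second molecule? `[CH:2]#[C:3]c1cc(F)cc(F)c1` is a terminal alkyne on a benzene ring. C2 is the end that bears a hydrogen, and C3 bears the ring. Two fluorine atoms stand on the ring, each meta to the ring carbon bonded to C3.

What is new in the product? In `O=C1CC[N:1]2[CH2:4][C:3](c3cc(F)cc(F)c3)=[CH:2][N:9]12`, a second five-membered ring has closed from N1, C4, C3, C2 and N9, and it shares the bond between the two nitrogen atoms with the first ring. C4 is now a ring methylene bonded to C3. C3 bears the difluorophenyl ring, and C2 bears its hydrogen and the bond to N9. Both formal charges are gone.

Counted from the separated molecules: electronic energies, gas phase, geometries from B3LYP-D3(BJ)/def2-SVP throughout.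

This step's barrier is 10.8 kcal/mol at M06-2X/def2-TZVP and 9.6 kcal/mol at ωB97M-V/def2-TZVP: it moves by -1.2 kcal/mol.

The moves of 392 steps computed alike in its class have the median -1.1 kcal/mol; eight of ten are found in the span from -1.6 kcal/mol to -0.5 kcal/mol: this step lies inside that span.

In eight of ten or more of these steps the class's median, added to the barrier at M06-2X/def2-TZVP, gave the barrier at ωB97M-V/def2-TZVP to within 0.6 kcal/mol: on a next step of the class computed alike allow for that much.

The bare distance between this step's two barriers is 1.2 kcal/mol; with the median added the sum reads 9.7 kcal/mol and misses by 0.1 kcal/mol: within the allowance.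

The 392 steps counted include this step.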